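`C[C:2](=[C:1](C)C)[NH:3][CH2:6]N`

Let us begin on the board with what has to happen. C1-H6 has to form, C6-H6 has to break, C2-C1 drops to a single bond, and C2-N3 rises to a double bond. We write the whole reaction out with its labels: `C[C:2](=[C:1](C)C)[NH:3][CH2:6]N>>C/[C:2]([CH:1](C)C)=[NH+:3]/[CH-:6]N`.

Let us read the left side atom by atom. C2 carries a methyl group, N3, and a double bond to C1. C1 carries two methyl groups. N3 has one hydrogen of its own and links C2 to C6. C6 is a methylene carbon: it bears H6, a second hydrogen and an amino group. No atom on this side has a formal charge.

Now the right side. C1 holds the former H6 and its two methyl groups, and it remains joined to C2. N3 still has its hydrogen and now has a positive formal charge. C6 has one hydrogen and the amino group, and it has a negative formal charge. The molecule as a whole stays neutral. H6 therefore has to pass from C6 to C1, two atoms that are linked through N3 and C2.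

Three matters stay open for us: the height of the barrier, the place of the transition state along the path, and the order in which C6-H6 and C1-H6 change.

Let us fix our terms. Unless something else is named, an energy here is an electronic energy at B3LYP-D3(BJ)/def2-SVP in the gas phase, and a barrier is counted from the minimum at the reactant end of the path. In the same way, charges are IAO charges and bond orders are Wiberg bond orders in the IAO basis.

We follow the path from the reactant end. With our eyes on H6, between C6 and C1, we note that at 2% of the stretch of the path in which the bonds change the electronic energy at B3LYP-D3(BJ)/def2-SVP in the gas phase is 27.7 kcal/mol above the minimum at the reactant end of the path, with C1-H6 at 2.13 Å (bond order 0.05), C6-H6 at 1.11 Å (0.88).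

How high is the barrier on this path? For this step the calculation gives a barrier of 54.4 kcal/mol in electronic energy above the minimum at the reactant end of the path at B3LYP-D3(BJ)/def2-SVP in the gas phase. Right beside it stands a barrier of 59.3 kcal/mol in electronic energy above the minimum at the reactant end of the path at ωB97M-V/def2-TZVP//B3LYP-D3(BJ)/def2-SVP in the gas phase.

Where does the transition state lie? The transition state lies at 39% of the stretch of the path in which the bonds change. Judged by how far the bond changes have come, the transition state is central.

Do C6-H6 and C1-H6 change together, or one after the other? Along the path C6-H6 and C1-H6 change together. The path runs in one stage.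

At what point is each of the two bonds half changed? C6-H6 is half changed at 36% of the stretch of the path in which the bonds change, and C1-H6 is half changed at 37% of that stretch.

We look once more at H6, with C1-H6 and C6-H6 in view: at 98% of the stretch of the path in which the bonds change the electronic energy at B3LYP-D3(BJ)/def2-SVP in the gas phase is 40.2 kcal/mol above the minimum at the reactant end of the path, with C1-H6 at 1.12 Å (bond order 0.88), C6-H6 at 2.25 Å (0.05). The point at 98% of that stretch is not the path's end: its energy stands 10.8 kcal/mol above the minimum at the product end of the path. For the whole step we find a reaction energy of 29.4 kcal/mol in electronic energy between the minima at the two ends of the path at B3LYP-D3(BJ)/def2-SVP in the gas phase. On the same geometries the more reliable ωB97M-V/def2-TZVP gives this step a reaction energy of +36.6 kcal/mol.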